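Which bonds are made and which are lost in `F[C:2]F.C[C:5](C(=O)C(F)(F)F)=[CH2:9]>>C[C@:5]1(C(=O)C(F)(F)F)[C:2](F)(F)[CH2:9]1`?

The step drawn here, read from left to right, is an addition of a singlet carbene to an alkene (cyclopropanation).

Two bonds have to be made, C2-C9 and C2-C5, and C2 is the atom they share. The bond between the two alkene carbons, C9-C5, drops to a single bond. The left side holds two molecules. One is `F[C:2]F`, the carbene, whose C2 carries two fluorine atoms and no hydrogen. The other, `[CH2:9]=[C:5](C)C(=O)C(F)(F)F`, is an alkene and also a ketone. Its double bond joins C9, a methylene end with two hydrogen atoms, to C5. C5 carries a methyl group and a carbonyl group, and the carbonyl carbon carries a trifluoromethyl group. The right side is one molecule, `C[C@@:5]1(C(=O)C(F)(F)F)[CH2:9][C:2]1(F)F`, a cyclopropane with one three-membered ring. C2 now has four bonds, to its two fluorine atoms, to C5 and to C9. C9 has two carbon neighbours and two hydrogen atoms. C5 has four different neighbours, namely C2, C9, the methyl carbon and the carbonyl carbon, and the product is drawn as one of the two mirror forms at that centre.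

The geometries come from B3LYP-D3(BJ)/def2-SVP and stay the same at both levels; all energies are electronic energies in the gas phase; by reaction energy is meant the difference between the separate, relaxed molecules of the two sides.

This step's reaction energy reads -53.2 kcal/mol at B3LYP-D3(BJ)/def2-SVP and -47.8 kcal/mol at ωB97M-V/def2-TZVP: a shift of +5.4 kcal/mol.

For this class (153 counted steps), the median shift is +5.1 kcal/mol, with eight of ten between +3.3 kcal/mol and +5.7 kcal/mol; among those counted, this step lies inside that span.

On a further step of the class, the reaction energy at ωB97M-V/def2-TZVP is estimated as the one at B3LYP-D3(BJ)/def2-SVP plus 5.1 kcal/mol, allowing 1.8 kcal/mol (how far that span reaches from its median); the margin is on the shift between the two levels alone, not on how accurate either level is.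

On this step: -53.2 kcal/mol plus 5.1 kcal/mol gives -48.1 kcal/mol, where ωB97M-V/def2-TZVP gives -47.8 kcal/mol; the two values lie 0.3 kcal/mol apart, inside the margin; the rule aside, 5.4 kcal/mol separates the value at B3LYP-D3(BJ)/def2-SVP from the value at ωB97M-V/def2-TZVP.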